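`C=CC[N+:3](=[CH2:6])[O-:2].CCO[C:1](C)=[CH2:5]`

Five atoms form the ring in which the bonds change: C6, N3 and O2 from one partner, C5 and C1 from the other. The reaction as drawn is `C=CC[N+:3](=[CH2:6])[O-:2].CCO[C:1](C)=[CH2:5]>>C=CC[N:3]1[CH2:6][CH2:5][C@@:1](C)(OCC)[O:2]1`. The step drawn here, read from left to right, is a 1,3-dipolar cycloaddition of a nitrone to an alkene. The nitrone `C=CC[N+:3](=[CH2:6])[O-:2]` has N3 at the centre of its three reacting atoms. This nitrogen carries a formal positive charge, a double bond to the methylene carbon C6, a single bond to O2 and an allyl group, and O2 carries a formal negative charge. The allyl group keeps its own carbon-carbon double bond on both sides of the arrow, outside the ring. The alkene `[CH2:5]=[C:1](C)OCC` has a double bond between the methylene carbon C5 and C1, and C1 bears a methyl group and an ethoxy group. Two bonds form, C6-C5 and O2-C1, and they join the ends of the nitrone to the ends of the alkene. C6-N3 drops to a single bond, and C5-C1 drops to a single bond. The product `C=CC[N:3]1[CH2:6][CH2:5][C@@:1](C)(OCC)[O:2]1` holds a five-membered ring that runs N3, C6, C5, C1, O2 and back to N3. C1 is now a stereocentre with the methyl and ethoxy groups on it, N3 still bears the allyl group, and neither N3 nor O2 carries a formal charge. The transition state on this path is endo, with the methyl group on C1 as reference group.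

Unless the sentence names something else, read every energy as electronic energy at B3LYP-D3(BJ)/def2-SVP in the gas phase and every barrier as measured from the complex of the two partners. Charges are IAO charges and bond orders are Wiberg bond orders in the IAO basis. The path runs in one stage. The atom pairs to read along it are C6 with C5 and O2 with C1. At 24% of the stretch of the path in which the bonds change, the electronic energy at B3LYP-D3(BJ)/def2-SVP in the gas phase is 11.9 kcal/mol above the complex of the two partners, with C6-C5 at 2.37 Å (bond order 0.20), O2-C1 at 2.43 Å (0.12). Where does the transition state lie? The transition state comes at 38% of the stretch of the path in which the bonds change. How high does it stand? The climb to it comes out as a barrier of 13.9 kcal/mol at B3LYP-D3(BJ)/def2-SVP in the gas phase, in electronic energy, above the complex of the two partners. Beside that stands a barrier of 16.2 kcal/mol at ωB97M-V/def2-TZVP//B3LYP-D3(BJ)/def2-SVP in the gas phase, in electronic energy, above the complex of the two partners. How far have the two forming bonds come there? The two forming bonds have made 32% of their change in bond order at the transition state, on average: by that measure (under 40% early, over 60% late) it is early; where it lies on the way, in per cent of the stretch, is another measure. The same atoms, C6 with C5 and O2 with C1, are read once more on the product side of the transition state. At 75% of the stretch of the path in which the bonds change, the electronic energy at B3LYP-D3(BJ)/def2-SVP in the gas phase is 7.2 kcal/mol below the complex of the two partners, with C6-C5 at 1.60 Å (bond order 0.92), O2-C1 at 1.91 Å (0.60). From the point at 75% of that stretch the energy has 20.7 kcal/mol yet to fall to the minimum at the product end of the path. The step has a reaction energy of -27.9 kcal/mol at B3LYP-D3(BJ)/def2-SVP in the gas phase, in electronic energy, between the minima at the two ends of the path.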